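Put yourself in the forecaster's seat, with nothing but the drawn structures before you. The forecaster thought at once of a group transfer in which carbon-carbon bond making and a hydrogen shift would happen in the same kinetic step. Here is what stands on the page: `C[CH:3]=[C:1]=[CH2:6].O=[C:2]=[NH:7]>>C[CH:3]([C:2](=O)[NH2:7])[C:1]#[CH:6]`. To fix the names, partner A is `[CH2:6]=[C:1]=[CH:3]C`, which bears C1, C3, H6 and C6, and partner B is `[NH:7]=[C:2]=O`, which bears C2 and N7. Which bonds must change? C3-C2 forms, N7-H6 forms, and C6-H6 breaks. The reacting atoms C3, C1, C6, H6, N7 and C2 close a ring of six at the transition state.

How did the reasoning toward a barrier go? The forecaster reasoned that the carbon C2 should be strongly electrophilic because it carries both oxygen and nitrogen. It reasoned that the lone pair on N7 should take up the migrating hydrogen readily. The forecaster thought that the methyl group would make C3 somewhat more nucleophilic. Against this, the forecaster argued that the bond from C6 to H6 would be no especially weak one, and that a triple bond would have to be built out of an already rigid allene. A barrier above that of an ordinary ene reaction with a very strong enophile was therefore expected.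

And the geometry? The forecaster reasoned that the hydrogen shift should stand about midway because the hydrogen goes over to a heteroatom across a polarised bond. It expected C6-H6 to be clearly stretched, and it expected N7-H6 to be somewhat longer than that. The forecaster assumed a moderately exothermic reaction, so the saddle point was expected near the middle of the path.

Now follow the hydrogen through the optimised structures. H6 sets out with a C6-H6 distance of 1.10 Å at the reactant end of the path, and the saddle point has a C6-H6 distance of 1.33 Å at the transition state. On this breaking bond, the forecast of 1.34 Å for C6-H6 came out 0.01 Å too long, which counts as a hit. Where is H6 with respect to nitrogen at that same point? The optimised saddle point shows an N7-H6 distance of 1.38 Å, against an N7-H6 distance of 1.01 Å at the product end of the path. The blind forecast of 1.40 Å for N7-H6 at the transition state came out 0.02 Å too long, which counts as a hit. The carbon-carbon contact comes out as a C3-C2 distance of 2.09 Å.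

How far have the bonds come? A word on the measure: the bond orders are of Wiberg's kind, in the IAO basis and the charges are IAO charges, at B3LYP-D3(BJ)/def2-SVP. By that measure, C6-H6 stands at 51% of its change in bond order at the transition state, while N7-H6 stands at 44% of its change in bond order. For the new carbon-carbon bond, C3-C2 stands at 42% of its change in bond order. Over the set, the three forming and breaking bonds have made 46% of their change in bond order on average. As to the place of the saddle point on the path, the blind forecast that the transition state would be central holds: the saddle point is central.

That leaves the energy, and you need the convention for it: what follows is electronic energy at M06-2X/def2-TZVP on geometries from B3LYP-D3(BJ)/def2-SVP in the gas phase wherever nothing else is named, with each barrier counted from the separated molecules. What does it cost to bring the two molecules into shape? In the calculation, the 39.0 kcal/mol of electronic energy to distort partner A, the 28.0 kcal/mol of electronic energy to distort partner B and the electronic interaction energy of -31.8 kcal/mol between them add up to the barrier of 35.2 kcal/mol in electronic energy above the separated molecules at B3LYP-D3(BJ)/def2-SVP in the gas phase. Going over to the energy level of the convention, the calculation finds a 41.2 kcal/mol barrier in electronic energy above the separated molecules at M06-2X/def2-TZVP//B3LYP-D3(BJ)/def2-SVP in the gas phase. Concerning the height of the climb, the blind forecast of 31.0 kcal/mol for the barrier in electronic energy above the separated molecules at M06-2X/def2-TZVP//B3LYP-D3(BJ)/def2-SVP in the gas phase came out 10.2 kcal/mol too low.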